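`C[C:5]#[N+:8][O-:2].COC(=O)[C:4]#[C:1]C(F)(F)F`

Two new bonds have to be made: C5-C1 forms and O2-C4 forms. Nothing is broken outright as drawn. C5 is the carbon of `C[C:5]#[N+:8][O-:2]` that carries the methyl group, and O2 is its terminal oxygen with the formal negative charge. C1 and C4 are the two alkyne carbons of `COC(=O)[C:4]#[C:1]C(F)(F)F`; C1 holds the trifluoromethyl group and C4 the ester group. The reacting atoms form a ring of five at the transition state, and the product is `COC(=O)c1onc(C)c1C(F)(F)F`.

How high is the saddle point, and what does that question mean when one saddle point can be quoted in several ways? A convention comes before any number: what follows is electronic energy at ωB97M-V/def2-TZVP on geometries from B3LYP-D3(BJ)/def2-SVP in the gas phase wherever nothing else is named, with each barrier counted from the separated molecules.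

Under that convention the calculation finds a barrier of 8.7 kcal/mol in electronic energy above the separated molecules at ωB97M-V/def2-TZVP//B3LYP-D3(BJ)/def2-SVP in the gas phase.

What happens when the vibrations are let in? Zero-point energy is the vibrational energy that a molecule keeps even in its ground vibrational state. With that term included the result is a barrier of 9.5 kcal/mol in electronic energy with zero-point energy above the separated molecules at ωB97M-V/def2-TZVP//B3LYP-D3(BJ)/def2-SVP in the gas phase.

What does the enthalpy say? The computed value is a barrier of 9.0 kcal/mol in enthalpy above the separated molecules at ωB97M-V/def2-TZVP//B3LYP-D3(BJ)/def2-SVP in the gas phase.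

And the free energy? Here the same saddle point shows a barrier of 22.6 kcal/mol in free energy (harmonic, 1 atm) above the separated molecules at ωB97M-V/def2-TZVP//B3LYP-D3(BJ)/def2-SVP in the gas phase. On the geometry level itself, going from electronic energy to free energy (harmonic, 1 atm) at B3LYP-D3(BJ)/def2-SVP in the gas phase raises the barrier, counted from the separated molecules, by 13.9 kcal/mol.

Does the treatment of the low modes matter for this count? With them handled after Grimme the optimised structures yield a barrier of 22.6 kcal/mol in free energy (low modes after Grimme, 1 atm) above the separated molecules at ωB97M-V/def2-TZVP//B3LYP-D3(BJ)/def2-SVP in the gas phase.

What does the standard state do? At the other standard state one obtains a barrier of 20.7 kcal/mol in free energy (harmonic, 1 M) above the separated molecules at ωB97M-V/def2-TZVP//B3LYP-D3(BJ)/def2-SVP in the gas phase.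

From where else can the climb be counted? With the second starting point the saddle point stands at a barrier of 14.9 kcal/mol in electronic energy above the complex of the two partners at ωB97M-V/def2-TZVP//B3LYP-D3(BJ)/def2-SVP in the gas phase.

What is the free-energy figure from that same zero? It comes out as a barrier of 17.9 kcal/mol in free energy (harmonic, 1 atm) above the complex of the two partners at ωB97M-V/def2-TZVP//B3LYP-D3(BJ)/def2-SVP in the gas phase.

How far apart do the two zeros lie on the level of the geometries? There, counted from the complex of the two partners the barrier in electronic energy at B3LYP-D3(BJ)/def2-SVP in the gas phase is 8.5 kcal/mol higher than counted from the separated molecules. One caution: in a basis of this size each partner borrows the other's basis functions once the two are close, which lowers the complex and the transition state by a few kcal/mol against the separated molecules (basis-set superposition).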